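`CC(C)/[CH:1]=[S+:5]/[O-:7].CN(C)C(=O)[CH:2]=[CH2:3]>>CC(C)[C@@H:1]1[S:5][O:7][CH2:3][C@H:2]1C(=O)N(C)C`

`CC(C)/[CH:1]=[S+:5]/[O-:7].c1csc([CH:2]=[CH2:3])c1>>CC(C)[C@H:1]1[S:5][O:7][CH2:3][C@@H:2]1c1cccs1`

The two reactions shown share their class: either one, taken from left to right as drawn, is a 1,3-dipolar cycloaddition of a sulfine (a thiocarbonyl oxide) to an alkene.

The single change between the two structures lies on C2 of the alkene: the dimethylcarbamoyl member carries a dimethylcarbamoyl group there, joined through its carbonyl carbon, and the 2-thienyl member carries a 2-thienyl group, joined through a ring carbon next to the ring sulfur. On the left-hand side of each reaction stand two separate molecules. One is the sulfine, the same in both members, in which C1 bears an isopropyl group and is double-bonded to S5, with a formal positive charge on S5 and a formal negative charge on O7. The other is the alkene, with its double bond between C2 and C3 and a methylene end at C3. On the right-hand side stands one molecule, a five-membered ring of C1, S5, O7, C3 and C2. Two bonds are new there: C1-C2 and O7-C3. C1-S5 drops to a single bond, C2-C3 drops to a single bond, and the formal charges on S5 and O7 are gone. The changed group sits on C2 on each side, directly on an atom whose bonds change; on the right-hand side, C2 stands in the ring between C1 and C3.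

The structures of reactants and products were optimised once, at B3LYP-D3(BJ)/def2-SVP, and both levels use them; two reaction energies within 1.0 kcal/mol of each other are too close to call; otherwise the more negative one is named as the lower; gas phase and electronic energy are common to the four reaction energies; a reaction energy is, for both members, the difference between the separate, relaxed molecules of the two sides, left-hand side subtracted from right-hand side.

The reaction energies at B3LYP-D3(BJ)/def2-SVP are -45.3 kcal/mol (the dimethylcarbamoyl member) and -41.0 kcal/mol (the 2-thienyl member); the dimethylcarbamoyl member's reaction energy is the lower of the two, by 4.3 kcal/mol.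

For the reaction energy at ωB97M-V/def2-TZVP the calculation returns -36.6 kcal/mol for the dimethylcarbamoyl member and -33.1 kcal/mol for the 2-thienyl member: the dimethylcarbamoyl member is lower in reaction energy by 3.5 kcal/mol.

The 2-thienyl member's reaction energy less the dimethylcarbamoyl member's equals the energy of an exchange on paper, in which the 2-thienyl member's reaction runs forwards and the dimethylcarbamoyl member's backwards.

As the level changes, the dimethylcarbamoyl member's reaction energy shifts by +8.7 kcal/mol, the 2-thienyl member's by +7.9 kcal/mol; the difference between the two changes by 0.8 kcal/mol, from +4.3 kcal/mol to +3.5 kcal/mol.

Within the class (480 counted pairs from 376 reactions), a pair's difference changes by a median of 0.8 kcal/mol, against 8.2 kcal/mol for a reaction energy alone, both as sizes; in eight pairs out of ten the change is 1.7 kcal/mol or less; ranking is possible at B3LYP-D3(BJ)/def2-SVP for 374 pairs: at ωB97M-V/def2-TZVP the ranking comes out the same in 318, opposite in 3, too close to call in 53; this pair is part of that count.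

If a further pair from the class is to be judged, estimate the difference at ωB97M-V/def2-TZVP by the one at B3LYP-D3(BJ)/def2-SVP; eight times out of ten the two lie within 1.7 kcal/mol; the lower member stays the lower in 318 of 374 pairs that can be ranked; the 0.8 kcal/mol of a difference compares with 8.2 kcal/mol for a reaction energy on its own: at least double; what is measured is the change of level, not the error of either level.

Carried over unchanged, this pair's difference would be off by 0.8 kcal/mol, within the 1.7 kcal/mol allowed; at B3LYP-D3(BJ)/def2-SVP as at ωB97M-V/def2-TZVP, the lower reaction energy belongs to the dimethylcarbamoyl member.

How often such an estimate holds was counted on some computed cases of the class; for further cases it may hold less often.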